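How far apart do the two computed barriers of this step lie, and what do I allow for on a next step of the same class?

Start from the drawing: `C[C:2]1=[CH:7][CH2:3][S:6](=O)(=O)[CH2:9][CH:10]=[C:5]1C#N>>C/[C:2]([CH:7]=[CH2:3])=[C:5](\C#N)[CH:10]=[CH2:9].O=[S:6]=O`. S6 carries two oxo groups and stands between the methylene carbons C3 and C9, all three in a seven-membered ring. Beside C3 stands C7, a ring carbon with one hydrogen, double-bonded to C2, which bears a methyl group. Beside C9 stands C10, also with one hydrogen, double-bonded to C5, which bears a cyano group. A single bond joins C2 to C5. As drawn, from left to right, this step is a cheletropic loss of sulfur dioxide from a 2,7-dihydrothiepine 1,1-dioxide to a hexa-1,3,5-triene whose middle double bond is cis along the chain. In the triene that forms, the chain runs cis through the middle double bond, so the two other groups on that bond, one of them a methyl group, stand cis to each other; whether the bond is labelled E or Z depends only on the priority ranks of its groups.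

Now the bonds. C3-S6 and C9-S6 break, and S6 departs with its two oxygen atoms as sulfur dioxide, `O=S=O`. C3-C7 rises to a double bond, C10-C9 rises to a double bond, and C2-C5 rises to a double bond. C7-C2 drops to a single bond, and C5-C10 drops to a single bond. The open chain that forms is `[CH2:3]=[CH:7]/[C:2](C)=[C:5](/C#N)[CH:10]=[CH2:9]`: C3 and C9 are now the methylene ends of two vinyl groups, C2 bears one of these beside the methyl group, and C5 bears the other beside the cyano group.

Geometries from B3LYP-D3(BJ)/def2-SVP; on them electronic energies in the gas phase, barriers from the reactant at its lowest located minimum. The barrier of this step: 21.3 kcal/mol at B3LYP-D3(BJ)/def2-SVP; 37.7 kcal/mol at ωB97M-V/def2-TZVP; the move, +16.4 kcal/mol. Over 109 steps of the class, computed alike, that change has a median of +16.9 kcal/mol; its middle eight tenths run from +16.1 kcal/mol to +17.3 kcal/mol: this step lies inside that span. What to allow for on a next step of this class computed alike: 0.8 kcal/mol around the barrier at B3LYP-D3(BJ)/def2-SVP with the class's median added, as in eight of ten or more of these steps. Left as it stands, this step's 21.3 kcal/mol at B3LYP-D3(BJ)/def2-SVP lies 16.4 kcal/mol from its barrier at ωB97M-V/def2-TZVP; adding the median gives 38.2 kcal/mol and leaves 0.5 kcal/mol: within the allowance. This step does not belong to the 109 steps counted.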